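Bonds to make and break in `CC(=O)[CH:3]=[N+:2]=[N-:7].C[CH:4]=[S:6]>>CC(=O)[C@H:3]1[N:2]=[N:7][C@H:4](C)[S:6]1`: C3-S6 forms, N7-C4 forms, C3-N2 drops to a single bond, S6-C4 drops to a single bond. The step drawn here, read from left to right, is a 1,3-dipolar cycloaddition of a diazo compound to a thiocarbonyl group.

Now the partners, one at a time. The diazo compound is `CC(=O)[CH:3]=[N+:2]=[N-:7]`. Its chain of three atoms runs C3, N2, N7: C3 carries one hydrogen and an acetyl group, N2 has the formal positive charge, and N7 at the end of the chain has the formal negative charge. Both links of the chain are drawn as double bonds. The carbonyl carbon of the acetyl group is bonded directly to C3, and the carbon-oxygen double bond of that group is unchanged across the arrow. The thiocarbonyl partner is `C[CH:4]=[S:6]`, thioacetaldehyde: C4 carries a methyl group and one hydrogen, and S6 is bonded to C4 alone, by a double bond. Neither of these two atoms has a formal charge.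

Note the pairing: the carbon end of the diazo chain takes the sulfur, and the nitrogen end takes the thiocarbonyl carbon. The product is `CC(=O)[C@H:3]1[N:2]=[N:7][C@H:4](C)[S:6]1`, with a new five-membered ring of C3, N2, N7, C4 and S6, neutral as drawn, with a double bond between N2 and N7. C3 now bears the acetyl group, its hydrogen, N2 and S6; C4 bears the methyl group, its hydrogen, N7 and S6. Both carbons are drawn as stereocentres.

Barriers from the separated molecules, in electronic energy, in the gas phase, on geometries optimised at B3LYP-D3(BJ)/def2-SVP. This step's barrier reads 4.8 kcal/mol at B3LYP-D3(BJ)/def2-SVP and 7.6 kcal/mol at B3LYP-D3(BJ)/def2-TZVP, a move by +2.8 kcal/mol. Among the 30 steps of its class computed alike the median move is +2.9 kcal/mol; between +1.9 kcal/mol and +3.8 kcal/mol lie eight of ten: this step lies inside that span. The barrier at B3LYP-D3(BJ)/def2-SVP with the class's median added came within 1.0 kcal/mol of the barrier at B3LYP-D3(BJ)/def2-TZVP in eight of ten or more of these steps: allow for as much on a next step of the class. On this step itself 4.8 kcal/mol with the median added gives 7.7 kcal/mol, 0.1 kcal/mol from the 7.6 kcal/mol at B3LYP-D3(BJ)/def2-TZVP: within that allowance; without the median added the miss is 2.8 kcal/mol; this step is itself among the 30 steps counted.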